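An isocyano group on a benzene ring, with a second aryl ring on the neighbouring ring carbon, is what `FC(F)(F)c1cccc(-c2cccc[c:9]2[N+:2]#[C-:1])c1>>FC(F)(F)c1cccc(-c2cccc[c:9]2[C:1]#[N:2])c1` places around its reacting atoms. The step drawn here, read from left to right, is a rearrangement of an isocyanide to a nitrile.

In the reactant, the ring carbon C9 is bonded to N2, and N2 is joined by a triple bond to the terminal carbon C1. As drawn, N2 carries a formal positive charge and C1 a formal negative charge, and C1 bears no further substituent. Besides N2, the neighbours of C9 are two ring carbons. One of them bears a hydrogen atom; the other bears the second benzene ring through a single bond between the rings, which places that aryl substituent ortho to the isocyano group. The ring of C9 has no other substituent, and its four remaining ring positions each carry hydrogen. The second ring holds a trifluoromethyl group meta to the bond between the rings.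

Reactant and product are isomers, and two bonds change, both at C9: C9-N2 breaks and C9-C1 forms. The two atoms C1 and N2 are joined by a triple bond on both sides of the arrow. Neither benzene ring and neither ring substituent changes its bonds, and the trifluoromethyl group stays as drawn. New in the product is the bond from C9 to C1: C9 now bears a cyano group, with C1 attached to the ring, N2 terminal, and neither atom carrying a formal charge.

Gas phase, electronic energies, barriers from the reactant at its lowest located minimum; the geometries come from B3LYP-D3(BJ)/def2-SVP. From B3LYP-D3(BJ)/def2-SVP to ωB97M-V/def2-TZVP this step's barrier goes from 42.2 kcal/mol to 37.2 kcal/mol: by -5.0 kcal/mol. Of its class 192 steps are computed alike: for them that move has a median of -5.0 kcal/mol, and eight of ten lie between -5.7 kcal/mol and -4.8 kcal/mol: this step lies inside that span. In eight of ten or more of these steps the class's median, added to the barrier at B3LYP-D3(BJ)/def2-SVP, gave the barrier at ωB97M-V/def2-TZVP to within 0.7 kcal/mol: on a next step of the class computed alike allow for that much. For this step too the sum came within the allowance: 37.2 kcal/mol, 0.0 kcal/mol from its barrier at ωB97M-V/def2-TZVP.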